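`C/C=[C:8](\[NH2:9])[NH:5][CH:3](O)[CH3:6]>>[H]/[O+]=[CH:3]/[NH:5]/[C:8](=C/C)[NH-:9].[CH4:6]`

Of the three bonds that form or break, has the bond from the hydroxyl-bearing carbon to its methyl group come furthest at the transition state?

The reactant `C/C=[C:8](\[NH2:9])[NH:5][CH:3](O)[CH3:6]` is one chain: a propenyl carbon holds an amino group and a second nitrogen, which is joined to a carbon with a hydroxyl and a methyl group. The products are `[H]/[O+]=[CH:3]/[NH:5]/[C:8](=C/C)[NH-:9]` and methane, `[CH4:6]`. As drawn, C3-C6 breaks, N9-H9 breaks, C6-H9 forms and the bond from C3 to the hydroxyl oxygen goes from single to double. In the calculation, where the path ends, the product molecules lie side by side in one complex.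

Reactant end of the path, transition state, product end: in that order, the Wiberg orders (IAO basis, at B3LYP-D3(BJ)/def2-SVP) of the bonds that change: C6-H9 0.00, 0.45, 0.95; N9-H9 0.91, 0.46, 0.02; C3-C6 1.00, 0.21, 0.00; C8-N9 1.11, 1.28, 1.49; C3-N5 1.01, 1.43, 1.54.

C3-C6 ties the methyl group to the carbon that holds the hydroxyl group, and C6-H9 is the new bond of methane; among the bonds that form or break the one furthest along at the transition state is C3-C6, which breaks, at 79% of its change in bond order; the one least far along is C6-H9, which forms, at 47%.

Again reactant end, transition state, product end of the path: the named atoms' IAO charges, at B3LYP-D3(BJ)/def2-SVP, in e: N9 -0.51, -0.57, -0.69; H9 0.25, 0.20, 0.16; C6 -0.40, -0.67, -0.55; C3 0.21, 0.28, 0.23; N5 -0.37, -0.22, -0.18; C8 0.21, 0.21, 0.21.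

C6 is the methyl carbon, bonded to C3 in the reactant and to the former H9 in methane; C6 is more negative at the transition state than at either end of the path: by 0.27 e than at the reactant end, by 0.12 e than at the product end. N5 is the nitrogen between C3 and C8, drawn with one hydrogen on both sides of the arrow; on the way to the transition state N5 has become more positive by 0.15 e: the largest such shift among the named atoms. Taken together, the named atoms bear more charge, whatever its sign, at the transition state than at either end of the path. Added up over the changing bonds that end at one atom, the Wiberg orders at the reactant end of the path, at the transition state and at the product end come to: C6 (C6-H9 and C3-C6): 1.00, 0.66, 0.95, lowest at the transition state. Where a labelled atom with two or more changing bonds is more negative at the transition state than at either end of the path, the sum of these bonds' orders is lowest at the transition state, by 0.10 or more against both ends, in 95 of every 100 such atoms in the steps computed for this set as this one was, neither lowest nor highest by that much in 5, and highest in 0; C6 belongs to the 95 with the lowest sum at the transition state.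

For the departure of the methyl group as methane with the hydrogen H9 of the amino group, the computed path has a barrier in electronic energy above the minimum at the reactant end of the path at ωB97M-V/def2-TZVP//B3LYP-D3(BJ)/def2-SVP in the gas phase that comes to 77.5 kcal/mol.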